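A student asks: what does it take for the methyl group on nitrogen in this formamide to end up on oxygen?

Start with what sits at the reacting atoms in the drawing, `CC(C)[N:9]([CH:2]=[O:5])[CH3:7]>>CC(C)/[N:9]=[CH:2]/[O:5][CH3:7]`: there N9 carries an isopropyl group, the methyl carbon C7 and the formyl carbon C2, and C2 carries one hydrogen and the doubly bonded O5. A carbon-oxygen bond forms, a carbon-nitrogen bond breaks, a carbon-nitrogen single bond becomes a double bond and a carbon-oxygen double bond becomes a single bond: this step and the other members of its class, steps that start from one molecule, taken from two public data sets and computed anew, share this pattern of bonds. Of a structure only the changing bonds, and which of them have an atom in common, decide on membership; 10 non-hydrogen atoms is the largest member's size.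

The reactant is a tertiary formamide, with no hydrogen on its nitrogen. C7 bears three hydrogens, and O5 has no neighbour besides C2. The isopropyl group is joined to N9 through its methine carbon, which holds two methyl groups. Neither structure holds a ring or a formal charge. In this one step, C7-O5 forms, N9-C7 breaks, N9-C2 rises to a double bond and C2-O5 drops to a single bond. At the saddle point, N9, C2, O5 and C7 make up a ring of four atoms. The product is an imidate and an isomer of the reactant: O5 now bears C7 as a methoxy group on C2, and N9 has the isopropyl group as its one single-bonded substituent.

Both barriers count from the minimum at the reactant end of the path, at B3LYP-D3(BJ)/def2-SVP, with geometries and harmonic frequencies of that level, as an ideal gas at 298.15 K and 1 atm; in this class one molecule passes through the saddle point. Zero-point energy, thermal enthalpy and entropy all change on the way up; the first two changes, and minus the temperature times the third, make the electronic barrier a free energy of activation. For this step the calculation gives 73.9 kcal/mol in electronic energy and 71.0 kcal/mol in free energy: its correction is -2.9 kcal/mol. A lone molecule gives up neither its translation nor much of its rotation on the way up, so the entropy term stays small: -0.4 kcal/mol. 111 of this class's steps give a median correction of -2.3 kcal/mol; their middle four fifths span -3.1 kcal/mol to -1.1 kcal/mol; the step told here lies inside that range. The rule to carry over: electronic barrier less 2.3 kcal/mol gives the barrier in free energy, within 1.2 kcal/mol for at least four in five counted steps. The rule's answer for this step is 71.6 kcal/mol, the calculated barrier 71.0 kcal/mol; they part by 0.6 kcal/mol: inside the margin.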